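Which atoms in this nitrile imine actually change their bonds in this step?

Let us begin with the groups at the reacting atoms in `c1cc([C:4]#[N+:5][N-:3][C:9]2=[C:6]([CH3:8])CCC2)co1>>c1cc(/[CH:4]=[N:5]/[N:3]=[C:9]2/CCC[C:6]2=[CH2:8])co1`: a furan ring sits on C4, and a methyl group, C8 with its H8, sits on C6.

The step drawn here, read from left to right, is a [1,6] shift of hydrogen from a methyl group, cis to the dipole on the far carbon of the vinyl group, to the nitrile carbon of an N-vinyl nitrile imine, giving an azine.

This shift is one of two rival steps of this nitrile imine, and this calculation does not show it to beat the other, ring closure to a 4H-pyrazole.

The reactant is the nitrile imine. C4 is triply bonded to N5, N5 bears the positive formal charge, and its neighbour N3 bears the negative one. N3 is joined to C9, and C9 is double-bonded to C6 inside a carbocycle. That carbocycle has five members on both sides. C8 starts with three hydrogens and ends with two, while C4 starts with none and ends with one. H8 passes from C8 to C4: H8-C4 forms and H8-C8 breaks. C8-C6 rises to a double bond, which makes C8 a methylene end on C6. C9-N3 rises to a double bond, and C6-C9 drops to a single bond. N5-C4 drops from a triple to a double bond. The product is the azine, and it carries no formal charges. Its C4 holds the former H8 and the furan ring, and its C9 holds N3 and stays in the carbocycle.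

By reaction energy is meant the difference between the reactant and the product, each at its lowest located minimum; the comparison is of electronic energies in the gas phase; the geometries come from B3LYP-D3(BJ)/def2-SVP and stay the same at both levels.

This step's reaction energy is -23.6 kcal/mol at M06-2X/def2-TZVP and -26.8 kcal/mol at ωB97M-V/def2-TZVP; the shift is -3.2 kcal/mol.

Over 99 counted steps of this class, the median shift is -3.7 kcal/mol, with eight of ten between -5.1 kcal/mol and -2.9 kcal/mol; among those counted, this step lies inside that span.

As to a further step of the class, the class's rule gives that step's reaction energy at ωB97M-V/def2-TZVP as the one at M06-2X/def2-TZVP less 3.7 kcal/mol, usually to within 1.4 kcal/mol, that span's farthest reach from its median; the margin is on the shift between the two levels alone, not on how accurate either level is.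

Applied to this step, the rule turns -23.6 kcal/mol into -27.3 kcal/mol (less 3.7 kcal/mol), against -26.8 kcal/mol at ωB97M-V/def2-TZVP, a gap of 0.5 kcal/mol, inside the margin; taken over unchanged, the value at M06-2X/def2-TZVP would lie 3.2 kcal/mol from the one at ωB97M-V/def2-TZVP.

How often such an estimate holds was counted on some computed cases of the class; for further cases it may hold less often.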